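What can be read off the drawn structures before any number is asked for? One partner is `O=C=NO`, with labels `O=[C:1]=[N:6]O`. Its carbon C1 carries an oxygen on one side and is doubly bonded to N6 on the other, and N6 bears a hydroxyl group. The second partner is `O=c1[nH]c1=O`, with labels `O=[c:2]1[nH][c:3]1=O`: a ring of three atoms in which C2 and C3 are joined to each other and to one shared nitrogen with its hydrogen, and each of the two carbons carries a carbonyl oxygen. The product `O=[C:2]1N[C:3](=O)[N:6](O)[C:1]1=O` is a ring of five atoms. To get there, C2-C1 forms, N6-C3 forms, and C2-C3 breaks. The reacting atoms C1, N6, C3 and C2 make up a ring of four atoms at the transition state.

What would somebody say who had only these drawings? The forecaster reasoned that the two carbonyl groups and the ring nitrogen should make the bond between the two ring carbons weak. It reasoned that this bond would stretch at the outset, that C2 would then bond to C1, and that N6 would close onto C3 at the end. One transition state was expected, ruled by ring opening, and the forecaster pictured a descent behind it in which the new ring closes, so that the path would run in two stages. The forecaster thought that breaking a carbon-carbon bond should cost energy, while it expected relief in the small ring and the product's stability to help. The forecaster judged that the transition state should be central.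

A sceptic wants definitions before figures. On energies: unless something else is named, an energy here is an electronic energy at B3LYP-D3(BJ)/def2-SVP in the gas phase, and a barrier is counted from the complex of the two partners. On the bonds: by bond order is meant the Wiberg bond order in the IAO basis, by charge the IAO charge.

Where do the three changing bonds stand at the top of the climb? There the geometry can be inspected directly: 32% into the stretch of the path in which the bonds change, the electronic energy at B3LYP-D3(BJ)/def2-SVP in the gas phase stands at 37.9 kcal/mol above the complex of the two partners; C2-C1 is 2.63 Å long (bond order 0.07), N6-C3 is 1.53 Å long (0.73), C2-C3 is 1.64 Å long (0.64). How high is that, stated as a barrier? The optimised path has a 37.9 kcal/mol barrier in electronic energy above the complex of the two partners at B3LYP-D3(BJ)/def2-SVP in the gas phase. Does a second level say something else? The single-point energy yields a 37.5 kcal/mol barrier in electronic energy above the complex of the two partners at ωB97M-V/def2-TZVP//B3LYP-D3(BJ)/def2-SVP in the gas phase. On the height, the blind forecast of 24.0 kcal/mol for the barrier in electronic energy above the complex of the two partners at B3LYP-D3(BJ)/def2-SVP in the gas phase was 13.9 kcal/mol too low.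

Where along the bond changes does this top lie? The blind forecast that the transition state would be central does not hold: judged by how far the bond changes have come, the transition state is early.

What is left to be done beyond the top? The thing to look at next is the distance between C2 and C1, beside what remains between the two former ring carbons. In the calculation, 74% into the stretch of the path in which the bonds change, the electronic energy at B3LYP-D3(BJ)/def2-SVP in the gas phase stands at 16.1 kcal/mol below the complex of the two partners; C2-C1 is 2.02 Å long (bond order 0.60), N6-C3 is 1.41 Å long (0.98), C2-C3 is 2.11 Å long (0.04).

Which of the two new bonds comes first? The computed sequence is plain for this pair: along the path N6-C3 changes before C2-C1. The forecast that C2-C1 would form before N6-C3 does not hold. And what of the old ring bond against the new bond to nitrogen? Concerning that pair, the blind forecast that C2-C3 would change before N6-C3 along the path has the numbers leaning against it: at the transition state they put N6-C3 ahead, though not by enough on every measure for a firm call.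

One question remains, that of how many stages the path has. The forecast that the path would run in two stages does not hold: the path has a single stage.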